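`CS[C:4](=[S:9])[O:3][CH2:7][CH2:6]c1ccc(C)cc1`

Six atoms make up the ring in which the bonds change: H6, C6, C7, O3, C4 and S9. The reaction as drawn is `CS[C:4](=[S:9])[O:3][CH2:7][CH2:6]c1ccc(C)cc1>>CS[C:4]([SH:9])=[O:3].Cc1ccc([CH:6]=[CH2:7])cc1`. As drawn, from left to right, this step is a Chugaev elimination.

The left side holds a single molecule, `CS[C:4](=[S:9])[O:3][CH2:7][CH2:6]c1ccc(C)cc1`, a xanthate ester. In it, C4 is the thiocarbonyl carbon, with S9 as its doubly bonded sulfur and O3 as its singly bonded oxygen. A methylthio group also sits on C4. O3 carries a two-carbon chain through C7, a methylene carbon. C6, the benzylic carbon at the far end of that chain, bears a para-tolyl ring and two hydrogens, and H6 is one of these.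

The right side holds two molecules. One is `CS[C:4](=[O:3])[SH:9]`, which contains C4, O3, S9 and H6, with the methylthio group on C4. The other is para-methylstyrene, `[CH2:7]=[CH:6]c1ccc(C)cc1`, whose vinyl group is made up of C6 and C7.

H6-S9 is the one new bond. H6-C6 breaks, which takes H6 off the carbon chain. C7-O3 breaks, and this is the bond that parts the two product molecules. O3-C4 rises to a double bond, and C4-S9 drops to a single bond. C6-C7 rises to a double bond.

The level is B3LYP-D3(BJ)/def2-SVP in the gas phase, for geometries and harmonic frequencies too; both reaction energies are differences between the separate, relaxed molecules of the two sides, product side less reactant side; the class is one in which one molecule becomes two. A correction of -5.0 kcal/mol leads from this step's reaction energy of 12.2 kcal/mol in electronic energy to 7.2 kcal/mol with zero-point energy. Every vibration keeps some energy even at absolute zero, its zero-point energy; where one molecule splits, some of its vibrations turn into translation and rotation of the two parts, which takes from the product side's zero-point energy. Over all 8,144 computed steps in which one molecule becomes two, whatever their class, none larger than 24 non-hydrogen atoms, -3.8 kcal/mol is the median correction, and from -5.0 kcal/mol to -2.4 kcal/mol lie four in five; for a step whose class is not counted, that gives: electronic reaction energy less 3.8 kcal/mol, margin 1.4 kcal/mol. Within the class, over 152 counted steps, the correction has its median at -5.0 kcal/mol; -5.5 kcal/mol to -4.5 kcal/mol holds four of five; this step lies inside that range. Knowing the class sharpens the estimate: take 5.0 kcal/mol off the electronic reaction energy of a further step to reach the one with zero-point energy, margin 0.5 kcal/mol, that range's farthest reach from its median; it is the correction's spread that the margin measures: how accurate the reaction energy is at this level is another matter. For this step the coarser estimate is 8.4 kcal/mol, the computed value 7.2 kcal/mol: 1.2 kcal/mol away, inside the coarser rule's margin of 1.4 kcal/mol. The class's rule on this step: 12.2 kcal/mol less 5.0 kcal/mol gives 7.2 kcal/mol, which is the computed value to the tenth; the nearer estimate is the class's.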